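`[Rh+2:1]<-1<-2<-3<-4(<-[c]5(C)[c]1([c]2(C)[c]4([c-]53C)C)C)([O:2]C(=[O:6])C)<-[n:4]1c(-c2[cH:5]cc(Cl)s2)ccc2c1CCC(CO)(C2=O)CO`

We begin with what stays put on both sides: N4 remains on Rh1, and the chlorine, the ketone and the two hydroxymethyl arms sit untouched on their rings. Here is the step on our board: `[Rh+2:1]<-1<-2<-3<-4(<-[c]5(C)[c]1([c]2(C)[c]4([c-]53C)C)C)([O:2]C(=[O:6])C)<-[n:4]1c(-c2[cH:5]cc(Cl)s2)ccc2c1CCC(CO)(C2=O)CO>>[Rh+2:1]<-1<-2<-3<-4<-5(<-[c-]6([c]4(C)[c]3(C)[c]1([c]26C)C)C)(<-[O:2]=C(C)[OH:6])[c:5]1c(-c2ccc3C(=O)C(CO)(CO)CCc3[n:4]52)sc(Cl)c1`. As drawn, the step is a metalation of an aromatic carbon by rhodium, with the proton passed to a bound carboxylate. In the drawing Rh1-C5 and H5-O6 form while C5-H5 breaks. Energies and geometries were taken from OrbMol v2, which is a neural network potential. In the starting complex Rh1 holds pentamethylcyclopentadienyl and acetate, and N4 completes the set of donors. H5 sits on C5, a thiophene carbon beside the bond to the pyridine ring. At the start C5 touches Rh1, although the drawing gives no bond. The system bears one positive charge, and the counterion was left out. The start is the form with one carboxylate arm free, and the cost of getting there from the chelate is left out.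

Shown the drawing, the kind of step and a note on the starting form, and no number, the forecaster reasoned that the cationic, electrophilic rhodium already pressed C5 against itself, so that much of the cost of placing the ring was paid in the starting minimum. It pictured O6 swinging over to take H5 through a six-membered arrangement, an easy concerted step helped by the electron-rich, fairly acidic thiophene carbon. It weighed the chlorine as acidifying H5 a little while taking away some donation from the ring. It then nudged its barrier up, since the pyridine substituted on both sides of N4 crowded the ring on rhodium and forcing the thiophene coplanar in a five-membered metallacycle added strain. For the product it set the strong rhodium-carbon bond gained against the anionic oxygen donor turning into a neutral acetic acid carbonyl donor, judged that these roughly cancelled, and let strain tip the balance a little uphill. At the saddle point it pictured Rh1-C5 nearly formed, C5-H5 clearly stretched and the proton transfer well advanced.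

Now we put the computed geometry on the board. Rh1-C5 is 2.60 Å in the reactant form, 2.22 Å at the saddle point and 2.04 Å in the product form. The forecast of 2.22 Å for Rh1-C5 at the saddle point met the computed value. Then we follow the proton. In the reactant form C5-H5 is 1.08 Å, at the transition state 1.33 Å. For C5-H5 in the transition state the forecast came to 1.35 Å, 0.02 Å too long. H5-O6 is 1.31 Å in the transition state and 0.98 Å in the product form. The angle C5-H5-O6 is 167° at the transition state. We turn to the atoms around the metal. Rh1-O2 moves from 2.06 Å in the reactant form to 2.11 Å at the saddle point and to 2.18 Å in the product form. The angle O2-Rh1-C5 is 99° in the transition state. The angle N4-Rh1-C5 moves from 78° in the transition state to 79° in the product form.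

Energies come next on our board. OrbMol v2 was fitted to ωB97M-V/def2-TZVPD, and a small network taught at that level on similar steps corrected its electronic energies. Zero-point energy is missing from the electronic energies, and a hydrogen moves in this step. The measure is gas-phase electronic energy, from the starting form. We read off a 10.1 kcal/mol barrier. The path was traced from one starting conformer. For the barrier the guess was 11.0 kcal/mol, 0.9 kcal/mol too high. Counted from the start, the final form is 4.5 kcal/mol lower, and we write down 14.6 kcal/mol for the reverse step. The guess of 1.0 kcal/mol for end minus start was 5.5 kcal/mol too high. Just this step of the cycle was computed.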